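We start from the reaction as drawn: `[H]/[O+]=C(/[C-:2]=[O+]\[H])[N:9]([NH-:7])[CH2:3]C>>[H]/[N:7]=[N:9]/C(O)=[C:2](/O)[CH2:3]C`. Of the bond from the ethyl methylene carbon to the substituted hydrazide nitrogen and the bond from that same methylene carbon to the anionic carbon, which has come furthest at the transition state?

As drawn, the reactant is a chain of two carbons that each bear a protonated oxygen, one of them attached to a nitrogen that holds an ethyl group and a terminal anionic nitrogen. The product is an enediol with a diazene group. C3-N9 breaks and C3-C2 forms, and the ethyl group changes its place on the skeleton.

Reactant end of the path, transition state, product end: in that order, the Wiberg orders (IAO basis, at B3LYP-D3(BJ)/def2-SVP) of the bonds that change among the labelled atoms: C3-C2 0.03, 0.34, 1.02; C3-N9 0.93, 0.37, 0.01; N9-N7 1.36, 1.56, 1.71 (as drawn, the bond from C2 to the other oxygen-bearing carbon also goes from single to double, and both carbon-oxygen double bonds become single). We look at the methylene carbon C3 of the ethyl group, which sits in both of these bonds: of the bonds that form or break, C3-N9, which breaks, has come furthest at the transition state, 61% of its change in bond order, and C3-C2, which forms, least, 31%. Over the bonds that form or break (C3-C2 and C3-N9), and not over those that only change their order, the synchronicity at the transition state comes to 0.68; at 1 all of them would have gone through the same share of their change in bond order.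

Atom by atom, the IAO charge, at B3LYP-D3(BJ)/def2-SVP, in e at the reactant end of the path, the transition state, the product end: N7 -0.48, -0.42, -0.36; N9 0.14, -0.03, -0.15; C3 -0.15, -0.13, -0.25; C2 -0.13, -0.04, 0.23. N9 is the nitrogen in the middle of the drawing, joined to the terminal nitrogen N7, to the oxygen-bearing carbon of the chain and, on the left side of the arrow, to the ethyl group; among the labelled atoms N9 has become more negative by 0.17 e on the way to the transition state, more than any other. Summed without regard to sign, the charge on the labelled atoms is smaller at the transition state than at either end of the path. The Wiberg orders of an atom's own changing bonds, summed at the reactant end of the path, then at the transition state, then at the product end: N9 (C3-N9 and N9-N7): 2.29, 1.93, 1.72, with a value at the transition state that is neither its lowest nor its highest by as much as 0.10.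

For the passage of the ethyl group from N9 to C2, we write on the board what the calculation gives, a barrier of 47.6 kcal/mol in electronic energy above the minimum at the reactant end of the path at ωB97M-V/def2-TZVP//B3LYP-D3(BJ)/def2-SVP in the gas phase.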